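Here is the drawing: `O=S(=O)(c1ccccc1)[N:7]=[N+:8]=[N-:6].C/[CH:4]=[CH:1]/C=O>>C[C@@H:4]1[N:6]=[N:8][N:7](S(=O)(=O)c2ccccc2)[C@H:1]1C=O`.

The forecaster thought at once of a five-membered ring closing across the carbon-carbon double bond. As drawn, from left to right, this step is a 1,3-dipolar cycloaddition of an azide to an alkene. Partner A is `[N-:6]=[N+:8]=[N:7]S(=O)(=O)c1ccccc1`, which bears N6, N7 and N8, and partner B is `C/[CH:4]=[CH:1]/C=O`, which bears C1 and C4.

I read the atoms before I go on. N7 carries the sulfonyl group, N6 is the terminal nitrogen, and N8 stands between them. C1 carries the aldehyde group and C4 carries the methyl group. Two bonds form, N7-C1 and N6-C4. The new ring runs through C1, C4, N6, N8 and N7. N7-N8 drops to a single bond. C1-C4 drops to a single bond. That reading is fixed, so I can follow the forecaster.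

The forecaster reasoned that the polarity of the partners would set the difference between the two new bonds. It reasoned that the aldehyde would pull density out of the double bond and make C4 the electrophilic end. It judged that the methyl group on C4 would offset this only weakly. It argued that the sulfonyl group would drain density from N7, and so mistook N6 for the more nucleophilic nitrogen, which in an azide is the substituted one, N7. On that premise, the best orbital match should pair N6 with C4. The forecaster concluded that N6-C4 should be the shorter bond at the transition state. It expected N7-C1 to stay longer because it mistook N7 and C1 for the two electron-deficient ends, which are in fact N6 and C4.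

Next comes the barrier. The forecaster judged both partners to be electron-poor. It reasoned that the pairing should be poorly matched. It thought that partly breaking the aldehyde conjugation at C1 would add to the cost.

Then comes the look of the transition state. The forecaster reasoned that neither new bond would be close to its final length. It concluded that the transition state should be central between reactants and product.

Those are the expectations. Now I go to the saddle point itself. It has a single imaginary frequency of 371i cm-1. Along the path the bonds change in one stage.

I take the new bonds one at a time. My next question is the bond to the carbon with the aldehyde group. The optimised structure has N7-C1 measuring 2.17 Å at the transition state. The forecast of 2.38 Å for N7-C1 came out 0.21 Å too long.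

Now the bond from the terminal nitrogen. The same structure has N6-C4 measuring 2.00 Å. The forecast of 2.05 Å for N6-C4 came out 0.05 Å too long, which counts as a hit.

For the finished ring I find N7-C1 measuring 1.46 Å at the product end of the path, with N6-C4 measuring 1.49 Å.

Lengths are one measure, and I want a second. By bond order is meant the Wiberg bond order in the IAO basis, by charge the IAO charge, at B3LYP-D3(BJ)/def2-SVP. The new bonds stand at N7-C1 with a bond order of 0.30 at the transition state and N6-C4 with a bond order of 0.44. Among the bonds present from the start I see N7-N8 with a bond order of 1.40, N6-N8 with a bond order of 2.06 and C1-C4 with a bond order of 1.41.

How far have the new bonds come? N7-C1 has covered 31% of the way to its product bond order, and N6-C4 has covered 45% of the way to its product bond order. The two forming bonds have made 38% of their change in bond order on average. As for where the saddle sits along the path, the blind forecast that the transition state would be central does not hold: the transition state is early.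

What does the motion across the saddle look like? N7-C1 makes up 32% of the stretching of the two forming bonds in the imaginary mode, and N6-C4 makes up 68% of the stretching of the two forming bonds in the imaginary mode.

Next I follow the electrons between the two molecules. Partner A has taken up 0.09 e of charge at the transition state, and partner B has given up 0.09 e of charge at the transition state.

Then the frontier orbitals, one molecule at a time. The calculation places the HOMO of partner A at -7.8 eV at B3LYP-D3(BJ)/def2-SVP and the LUMO of partner A at -2.2 eV at B3LYP-D3(BJ)/def2-SVP. Partner B has the HOMO of partner B at -6.9 eV at B3LYP-D3(BJ)/def2-SVP and the LUMO of partner B at -1.8 eV at B3LYP-D3(BJ)/def2-SVP. The gap from the HOMO of partner A to the LUMO of partner B at B3LYP-D3(BJ)/def2-SVP, 6.0 eV, is larger than the gap from the HOMO of partner B to the LUMO of partner A at B3LYP-D3(BJ)/def2-SVP, 4.7 eV.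

Now I need energies. Energies are given in electronic energy at ωB97M-V/def2-TZVP//B3LYP-D3(BJ)/def2-SVP in the gas phase, unless something else is named, and a barrier is counted from the separated molecules.

I price the change of shape for each partner on its own. It takes 27.9 kcal/mol of electronic energy to distort partner A into its transition-state shape at B3LYP-D3(BJ)/def2-SVP in the gas phase. It then takes 10.1 kcal/mol of electronic energy to distort partner B into its transition-state shape at B3LYP-D3(BJ)/def2-SVP in the gas phase. Opposite these stands an electronic interaction energy of -24.6 kcal/mol between the two distorted partners at the transition state at B3LYP-D3(BJ)/def2-SVP in the gas phase.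

Over the whole step I have a -24.0 kcal/mol reaction energy in electronic energy between the separate, relaxed molecules of the two sides at ωB97M-V/def2-TZVP//B3LYP-D3(BJ)/def2-SVP in the gas phase.

Last comes the height of the climb. The first figure is a barrier of 13.3 kcal/mol in electronic energy above the separated molecules at B3LYP-D3(BJ)/def2-SVP in the gas phase. The second figure is a barrier of 21.3 kcal/mol in electronic energy above the separated molecules at ωB97M-V/def2-TZVP//B3LYP-D3(BJ)/def2-SVP in the gas phase. The blind forecast of 21.5 kcal/mol for the barrier in electronic energy above the separated molecules at ωB97M-V/def2-TZVP//B3LYP-D3(BJ)/def2-SVP in the gas phase came out 0.2 kcal/mol too high, which counts as a hit.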